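`COC(=O)[N-:6][N+:9](C)=[CH2:2].CO[C:5](C)=[CH2:4]`

Start with the first molecule. N6 carries a negative charge and the ester group. Beside it stands N9, positively charged, with a methyl group and a double bond to the methylene carbon C2. The second molecule is an alkene with two unlike ends: C5 bears a methyl group and a methoxy group, while C4 is a methylene carbon.

The two molecules meet as follows: `COC(=O)[N-:6][N+:9](C)=[CH2:2].CO[C:5](C)=[CH2:4]>>COC(=O)[N:6]1[N:9](C)[CH2:2][C@:5](C)(OC)[CH2:4]1`.

As drawn, from left to right, this step is a 1,3-dipolar cycloaddition of an azomethine imine to an alkene.

Which bonds have to change? Two bonds form, C2-C5 and N6-C4. C2-N9 drops to a single bond, and C5-C4 drops to a single bond. The product holds a five-membered ring, with the two nitrogen atoms side by side in it. The transition state of this path is endo.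

That leaves the height of the pass. How high is it, and how many correct numbers can one saddle point carry? What becomes of the height when the kind of energy is changed, and what when the level of theory is changed?

The height needs a convention. Unless something else is named, barriers are counted from the separated molecules and given in electronic energy, in the gas phase, at ωB97M-V/def2-TZVP//B3LYP-D3(BJ)/def2-SVP. On that count, the two molecules face a 15.3 kcal/mol barrier at ωB97M-V/def2-TZVP//B3LYP-D3(BJ)/def2-SVP in the gas phase, in electronic energy, above the separated molecules.

What does the kind of energy do to this height? The vibrational ground state comes in here, and the same saddle point shows a 16.5 kcal/mol barrier at ωB97M-V/def2-TZVP//B3LYP-D3(BJ)/def2-SVP in the gas phase, in electronic energy with zero-point energy, above the separated molecules. Next in the sequence stands a 15.9 kcal/mol barrier at ωB97M-V/def2-TZVP//B3LYP-D3(BJ)/def2-SVP in the gas phase, in enthalpy, above the separated molecules. The enthalpy of activation is the difference in enthalpy between the saddle point and the starting molecules.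

The step to free energy comes next, and the calculation arrives at a 29.9 kcal/mol barrier at ωB97M-V/def2-TZVP//B3LYP-D3(BJ)/def2-SVP in the gas phase, in free energy (harmonic, 1 atm), above the separated molecules. A separate treatment of the low modes yields a 30.3 kcal/mol barrier at ωB97M-V/def2-TZVP//B3LYP-D3(BJ)/def2-SVP in the gas phase, in free energy (low modes after Grimme, 1 atm), above the separated molecules.

The standard state remains as the last choice for this kind of energy. The harmonic treatment then gives a 28.0 kcal/mol barrier at ωB97M-V/def2-TZVP//B3LYP-D3(BJ)/def2-SVP in the gas phase, in free energy (harmonic, 1 M), above the separated molecules. With the low modes treated separately, the figure is a 28.4 kcal/mol barrier at ωB97M-V/def2-TZVP//B3LYP-D3(BJ)/def2-SVP in the gas phase, in free energy (low modes after Grimme, 1 M), above the separated molecules.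

What happens when the geometries stay and the method is exchanged? Level after level on the same structures (the saddle point and the minima on both sides, from B3LYP-D3(BJ)/def2-SVP), the barrier in electronic energy above the separated molecules in the gas phase reads 9.2 kcal/mol at B3LYP-D3(BJ)/def2-SVP, 18.3 kcal/mol at B3LYP/6-31G(d), 16.6 kcal/mol at ωB97X-D/def2-TZVP and 15.3 kcal/mol at ωB97M-V/def2-TZVP.

How does each level stand against the one that supplied the geometry? Taken on its own, going from B3LYP-D3(BJ)/def2-SVP to B3LYP/6-31G(d)//B3LYP-D3(BJ)/def2-SVP, in electronic energy in the gas phase, raises the barrier, counted from the separated molecules, by 9.1 kcal/mol. In the same comparison, going from B3LYP-D3(BJ)/def2-SVP to ωB97X-D/def2-TZVP//B3LYP-D3(BJ)/def2-SVP, in electronic energy in the gas phase, raises the barrier, counted from the separated molecules, by 7.4 kcal/mol.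

Where does the step lead? The ring closes with a reaction energy of -33.8 kcal/mol at B3LYP-D3(BJ)/def2-SVP in the gas phase, in electronic energy, between the minima at the two ends of the path. The path ends at a reaction energy of -38.3 kcal/mol at ωB97M-V/def2-TZVP//B3LYP-D3(BJ)/def2-SVP in the gas phase, in electronic energy, between the minima at the two ends of the path. Endo and exo go by the alkene's methyl group here, and not by its ether group.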